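`CC(C)C[C@@H]1C[C@H:9]2[N:8]=[N:2][C@@H:1]1[CH:7]=[N:3]2`

C1-N2 and N8-C9 are the two bonds that have to break in this step, and no link between atoms not yet joined has to be made. What has to be made is bond order between neighbours. N2-N8 rises to a triple bond, C1-C7 rises to a double bond, C9-N3 rises to a double bond, and N3-C7 drops to a single bond.

The reactant, `CC(C)C[C@@H]1C[C@H:9]2[N:8]=[N:2][C@@H:1]1[CH:7]=[N:3]2`, is a bicycle: the bridgeheads C1 and C9 are linked by three bridges of two atoms each, namely N2 and N8, then C7 and N3, then two carbons, of which the one on C1 carries the isobutyl group. Removing the nitrogen bridge as `N#N` leaves the six-membered ring of `CC(C)C[C@H]1C=CN=CC1`.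

The saddle point and the minima on both sides were optimised at B3LYP-D3(BJ)/def2-SVP; B3LYP-D3(BJ)/6-31G(d) and ωB97X-D/6-311+G(d,p) enter as single points on those geometries. Three questions are open. How high is the saddle point above the reactant at the geometry's own level? What barrier do the other two levels give? And how far does each of them lie from the geometry's own level?

Barriers are counted from the reactant at its lowest located minimum; unless something else is named they are given in electronic energy, in the gas phase, at B3LYP-D3(BJ)/def2-SVP. On the optimised structures the calculation comes to a barrier in electronic energy above the reactant at its lowest located minimum at B3LYP-D3(BJ)/def2-SVP in the gas phase that comes to 7.9 kcal/mol. The basis set is the next thing to exchange, and on those same geometries the result is a barrier in electronic energy above the reactant at its lowest located minimum at B3LYP-D3(BJ)/6-31G(d)//B3LYP-D3(BJ)/def2-SVP in the gas phase that comes to 7.8 kcal/mol. The remaining level, on the same geometries, gives a barrier in electronic energy above the reactant at its lowest located minimum at ωB97X-D/6-311+G(d,p)//B3LYP-D3(BJ)/def2-SVP in the gas phase that comes to 11.9 kcal/mol.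

The other side of the step, the ring and the nitrogen molecule set against the reactant, is open to the same three levels. The step carries a -30.0 kcal/mol reaction energy in electronic energy between the separate, relaxed molecules of the two sides at B3LYP-D3(BJ)/def2-SVP in the gas phase. The exchanged basis set brings a -27.7 kcal/mol reaction energy in electronic energy between the separate, relaxed molecules of the two sides at B3LYP-D3(BJ)/6-31G(d)//B3LYP-D3(BJ)/def2-SVP in the gas phase. The remaining level brings a -31.5 kcal/mol reaction energy in electronic energy between the separate, relaxed molecules of the two sides at ωB97X-D/6-311+G(d,p)//B3LYP-D3(BJ)/def2-SVP in the gas phase.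

That leaves the distance of each barrier from the geometry's own level. Where the basis set alone is exchanged, set against B3LYP-D3(BJ)/def2-SVP, B3LYP-D3(BJ)/6-31G(d)//B3LYP-D3(BJ)/def2-SVP moves the barrier, counted from the reactant at its lowest located minimum, by 0.2 kcal/mol, which counts as about the same, both in electronic energy in the gas phase. For the remaining level, set against B3LYP-D3(BJ)/def2-SVP, ωB97X-D/6-311+G(d,p)//B3LYP-D3(BJ)/def2-SVP raises the barrier, counted from the reactant at its lowest located minimum, by 4.0 kcal/mol, both in electronic energy in the gas phase.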